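`C[S@@:9](=[N:4]C(=O)CC#N)[C:3](C)(C)[CH3:6]`

Start with what sits on the sulfur. S9 carries a methyl group, a tert-butyl group joined through C3, and a double bond to N4. N4 in turn carries an acyl group: a carbonyl, then a methylene, then a cyano group. C6 is one of the three methyl carbons on C3, and H6 is one of its hydrogens.

Drawn out with labels, the step is `C[S@@:9](=[N:4]C(=O)CC#N)[C:3](C)(C)[CH3:6]>>C[S:9][NH:4]C(=O)CC#N.C[C:3](C)=[CH2:6]`. Reading across, H6-C6 breaks, H6-N4 forms, C3-S9 breaks, S9-N4 drops to a single bond, and C6-C3 rises to a double bond.

The step drawn here, read from left to right, is a syn elimination of a sulfilimine over five centres, the nitrogen taking the beta hydrogen, giving an alkene and a sulfenamide.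

From the structures one would expect N4 to act as an internal base toward H6. The forecaster reasoned that the acyl group would make N4 a weaker base and raise the barrier somewhat. The quaternary carbon C3 should make C3-S9 weak and easy to break. The forecaster argued that the step would trade the C3-S9 and H6-C6 bonds for the H6-N4 bond and a carbon-carbon pi bond. In electronic energy the step should cost energy overall, tempered by the substituted alkene.

What follows is electronic energy at ωB97M-V/def2-TZVP on geometries from B3LYP-D3(BJ)/def2-SVP in the gas phase, with each barrier counted from the reactant at its lowest located minimum, wherever nothing else is named. The calculation finds a barrier that comes to 32.3 kcal/mol in electronic energy above the reactant at its lowest located minimum at ωB97M-V/def2-TZVP//B3LYP-D3(BJ)/def2-SVP in the gas phase. The blind forecast of 27.0 kcal/mol for the barrier in electronic energy above the reactant at its lowest located minimum at ωB97M-V/def2-TZVP//B3LYP-D3(BJ)/def2-SVP in the gas phase was 5.3 kcal/mol too low.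

The same saddle point can carry several different barriers, all correct, depending on what gets counted. Zero-point energy is the vibrational energy a molecule keeps even at absolute zero. With that term included, the step shows a barrier that comes to 28.7 kcal/mol in electronic energy with zero-point energy above the reactant at its lowest located minimum at ωB97M-V/def2-TZVP//B3LYP-D3(BJ)/def2-SVP in the gas phase. Enthalpy brings a barrier that comes to 28.6 kcal/mol in enthalpy above the reactant at its lowest located minimum at ωB97M-V/def2-TZVP//B3LYP-D3(BJ)/def2-SVP in the gas phase. Harmonic free energy gives a barrier that comes to 28.7 kcal/mol in free energy (harmonic, 1 atm) above the reactant at its lowest located minimum at ωB97M-V/def2-TZVP//B3LYP-D3(BJ)/def2-SVP in the gas phase. Grimme's treatment of the low modes leaves a barrier that comes to 28.7 kcal/mol in free energy (low modes after Grimme, 1 atm) above the reactant at its lowest located minimum at ωB97M-V/def2-TZVP//B3LYP-D3(BJ)/def2-SVP in the gas phase. Changing the standard state gives a barrier that comes to 28.7 kcal/mol in free energy (harmonic, 1 M) above the reactant at its lowest located minimum at ωB97M-V/def2-TZVP//B3LYP-D3(BJ)/def2-SVP in the gas phase. Both changes at once give a barrier that comes to 28.7 kcal/mol in free energy (low modes after Grimme, 1 M) above the reactant at its lowest located minimum at ωB97M-V/def2-TZVP//B3LYP-D3(BJ)/def2-SVP in the gas phase.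

Now keep the structures and change the method. Keeping the structures of the saddle point and of the minima on both sides as B3LYP-D3(BJ)/def2-SVP gave them, the barrier in electronic energy above the reactant at its lowest located minimum in the gas phase is 20.2 kcal/mol at B3LYP-D3(BJ)/def2-SVP, 24.7 kcal/mol at B3LYP-D3(BJ)/def2-TZVP, 29.2 kcal/mol at M06-2X/6-31G(d), 31.1 kcal/mol at M06-2X/def2-TZVP and 32.3 kcal/mol at ωB97M-V/def2-TZVP. Step by step, set against B3LYP-D3(BJ)/def2-SVP, B3LYP-D3(BJ)/def2-TZVP//B3LYP-D3(BJ)/def2-SVP raises the barrier, counted from the reactant at its lowest located minimum, by 4.5 kcal/mol; both barriers are in electronic energy in the gas phase. Next, set against B3LYP-D3(BJ)/def2-SVP, M06-2X/6-31G(d)//B3LYP-D3(BJ)/def2-SVP raises the barrier, counted from the reactant at its lowest located minimum, by 9.0 kcal/mol; both barriers are in electronic energy in the gas phase. Then, set against B3LYP-D3(BJ)/def2-SVP, M06-2X/def2-TZVP//B3LYP-D3(BJ)/def2-SVP raises the barrier, counted from the reactant at its lowest located minimum, by 10.9 kcal/mol; both barriers are in electronic energy in the gas phase.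

Solvent comes last. The barrier, counted from the reactant at its lowest located minimum, rises by 2.5 kcal/mol on the way from the gas phase into a conductor-like polarizable continuum model of acetonitrile, at B3LYP-D3(BJ)/def2-SVP, in electronic energy. With the second model, the barrier, counted from the reactant at its lowest located minimum, rises by 2.3 kcal/mol on the way from the gas phase into the SMD (solvation model based on density) continuum model of acetonitrile, at B3LYP-D3(BJ)/def2-SVP, in electronic energy. Switching solvent, the barrier, counted from the reactant at its lowest located minimum, rises by 1.4 kcal/mol on the way from the gas phase into a conductor-like polarizable continuum model of toluene, at B3LYP-D3(BJ)/def2-SVP, in electronic energy. Finally, the barrier, counted from the reactant at its lowest located minimum, moves by 0.8 kcal/mol on the way from the gas phase into the SMD (solvation model based on density) continuum model of toluene, at B3LYP-D3(BJ)/def2-SVP, in electronic energy: the two values count as about the same.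

Where does the step lead? The path ends with a reaction energy that comes to -2.9 kcal/mol in electronic energy between the minima at the two ends of the path at ωB97M-V/def2-TZVP//B3LYP-D3(BJ)/def2-SVP in the gas phase. The geometry's own level has a reaction energy that comes to -9.9 kcal/mol in electronic energy between the minima at the two ends of the path at B3LYP-D3(BJ)/def2-SVP in the gas phase. The separated products show a reaction energy that comes to 3.5 kcal/mol in electronic energy between the separate, relaxed molecules of the two sides at ωB97M-V/def2-TZVP//B3LYP-D3(BJ)/def2-SVP in the gas phase. The blind forecast of 8.0 kcal/mol for the reaction energy in electronic energy between the separate, relaxed molecules of the two sides at ωB97M-V/def2-TZVP//B3LYP-D3(BJ)/def2-SVP in the gas phase was 4.5 kcal/mol too high.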